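Start with the drawing: `CC[C:3](=[O:1])[CH-:7][N+:8]#[C:9]C(C)C>>CC[c:3]1[o:1][c:9](C(C)C)[n:8][cH:7]1`. What sits on the reacting atoms? C3 carries an ethyl group and is double-bonded to O1. Beside C3 stands C7, a carbon with one hydrogen and a formal negative charge. C7 is joined to N8, which bears a formal positive charge and is triple-bonded to C9, and C9 carries an isopropyl group.

As drawn, from left to right, this step is a ring closure of a C-acyl nitrile ylide to an oxazole.

What has to change? O1 and C9 stand at the two ends of the chain O1, C3, C7, N8, C9, so a bond between them closes a ring. C9-O1 forms. C3-O1 drops to a single bond. C7-C3 gains double-bond character. C9-N8 is drawn triple on the left and as a ring bond on the right. The product holds a five-membered ring, with the ethyl group and the isopropyl group as its substituents.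

How high is the barrier to this closure? A sceptic asks something else in the same breath: what exactly is being quoted? One saddle point can be quoted as several numbers, and a single figure alone tells nobody which choices stand behind it. Which energy is meant, counted from which point, at which level, in which medium? Here the level is ωB97M-V/def2-TZVP//B3LYP-D3(BJ)/def2-SVP in the gas phase, energies are told in electronic energy and a barrier is measured from the reactant at its lowest located minimum, save where something else is named.

With those terms fixed, the calculation finds for this saddle point a barrier of 0.4 kcal/mol above the reactant at its lowest located minimum, in electronic energy at ωB97M-V/def2-TZVP//B3LYP-D3(BJ)/def2-SVP in the gas phase.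

How much of that number belongs to the chosen level of theory? The barrier in electronic energy above the reactant at its lowest located minimum in the gas phase, always with the saddle point and the minima on both sides as optimised at B3LYP-D3(BJ)/def2-SVP, comes to 1.6 kcal/mol at B3LYP-D3(BJ)/def2-SVP, 1.6 kcal/mol at M06-2X/6-311+G(d,p), 1.8 kcal/mol at M06-2X/def2-TZVP, 1.5 kcal/mol at ωB97X-D/def2-SVP and 0.4 kcal/mol at ωB97M-V/def2-TZVP.

Each of these values can also be held against the level that produced the structures. What is the shift in each case? From B3LYP-D3(BJ)/def2-SVP to M06-2X/6-311+G(d,p)//B3LYP-D3(BJ)/def2-SVP the barrier, counted from the reactant at its lowest located minimum, moves by 0.0 kcal/mol: the two values count as about the same; both barriers are in electronic energy in the gas phase. Then, with B3LYP-D3(BJ)/def2-SVP as the reference, M06-2X/def2-TZVP//B3LYP-D3(BJ)/def2-SVP moves the barrier, counted from the reactant at its lowest located minimum, by no more than 0.2 kcal/mol, in electronic energy in the gas phase: the two values count as about the same. Finally, with B3LYP-D3(BJ)/def2-SVP as the reference, ωB97X-D/def2-SVP//B3LYP-D3(BJ)/def2-SVP moves the barrier, counted from the reactant at its lowest located minimum, by no more than 0.1 kcal/mol, in electronic energy in the gas phase: the two values count as about the same.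

One question remains: where does the closure lead once the ring stands?

The step has a reaction energy of -47.7 kcal/mol between the minima at the two ends of the path, in electronic energy at ωB97M-V/def2-TZVP//B3LYP-D3(BJ)/def2-SVP in the gas phase.

The step shows a reaction energy of -39.2 kcal/mol between the minima at the two ends of the path, in electronic energy at B3LYP-D3(BJ)/def2-SVP in the gas phase.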